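The forecaster could see the two molecules, the bonds that change, the level and the medium. It could see no number of the calculation, neither a length nor an energy.

What are the structures? The step as drawn is `CC(=O)[N-:5]/[N+:8](C)=[N:7]/C.CO[C:9]#[C:3]C>>CO[C:9]1=[C:3](C)[N:5](C(C)=O)[N:8](C)[N:7]1C`. As drawn, from left to right, this step is a 1,3-dipolar cycloaddition of an azimine to an alkyne. Partner A is `C/[N:7]=[N+:8](\C)[N-:5]C(C)=O`, which bears N5, N7 and N8, and partner B is `C[C:3]#[C:9]OC`, which bears C3 and C9.

What can be read off the drawing? N5 carries the acetyl group, while N7 and N8 each carry a methyl group. On the alkyne, C9 bears the methoxy group and C3 a methyl group. The new bonds N7-C9 and N5-C3 form, and the product is a five-membered ring of N5, N8, N7, C9 and C3.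

What did the forecaster make of this? The forecaster reasoned that N7 would be the stronger and freer nucleophile and that C9, next to oxygen, would be the electrophilic carbon. It reasoned that the acetyl group would drain the nucleophilicity of N5, and that C3 would be a poor match for it. It expected N7-C9 to be the shorter contact at the transition state and N5-C3 to stay clearly longer.

The same reading should bear on the height of the climb. The forecaster reasoned that the donating oxygen on the alkyne and the charge-separated dipole would ease the climb. It expected the acetyl group on N5 and the bending of the linear alkyne to add some cost. The forecaster concluded that the bond distances would still be short of their final values, and that the transition state would sit in a central position on the path.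

Where do the two contacts stand at the saddle point? The optimised structure has N7-C9 at 2.04 Å at the transition state. The forecast of 2.05 Å for N7-C9 was 0.01 Å too long, which counts as a hit. The other contact shows N5-C3 at 2.29 Å. The forecast of 2.35 Å for N5-C3 was 0.06 Å too long, which counts as a hit. The ring itself has N7-C9 at 1.41 Å at the product end of the path and N5-C3 at 1.44 Å.

The next question needs a yardstick. Bond orders are Wiberg bond orders in the IAO basis and charges are IAO charges, at B3LYP-D3(BJ)/def2-SVP. How far have the two new bonds come? The saddle point shows an N7-C9 bond order of 0.38 at the transition state and an N5-C3 bond order of 0.26. Within the old framework of the partners stand an N7-N8 bond order of 1.30, a C9-C3 bond order of 2.31 and an N8-N5 bond order of 1.26. N7-C9 has made 36% of its change in bond order, and N5-C3 has made 26% of its change in bond order. The two forming bonds have made 31% of their change in bond order on average. The structure has a synchronicity of 0.85 at the transition state. The path runs in one stage. The blind forecast that the transition state would be central does not hold: this is an early transition state.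

Which pair of frontier orbitals lies closer? The gap from the HOMO of partner A to the LUMO of partner B at B3LYP-D3(BJ)/def2-SVP, 7.6 eV, is larger than the gap from the HOMO of partner B to the LUMO of partner A at B3LYP-D3(BJ)/def2-SVP, 4.4 eV.

What does it cost to bring the partners into this shape? What follows is electronic energy at ωB97M-V/def2-TZVP on geometries from B3LYP-D3(BJ)/def2-SVP in the gas phase, with each barrier counted from the complex of the two partners, wherever nothing else is named. Of the two distortions, the calculation reports that the electronic distortion energy of partner B at B3LYP-D3(BJ)/def2-SVP in the gas phase, 16.3 kcal/mol, is larger than that of partner A, 10.8 kcal/mol. Against them stands an electronic interaction energy of -19.0 kcal/mol between the two distorted partners at the transition state at B3LYP-D3(BJ)/def2-SVP in the gas phase.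

What is the balance of the whole step? The two ends of the path are separated by a -57.1 kcal/mol reaction energy between the minima at the two ends of the path, in electronic energy at ωB97M-V/def2-TZVP//B3LYP-D3(BJ)/def2-SVP in the gas phase.

And how high is the pass between those ends? The step has a barrier that comes to 23.8 kcal/mol above the complex of the two partners, in electronic energy at ωB97M-V/def2-TZVP//B3LYP-D3(BJ)/def2-SVP in the gas phase. The blind forecast of 13.0 kcal/mol for the barrier in electronic energy above the complex of the two partners at ωB97M-V/def2-TZVP//B3LYP-D3(BJ)/def2-SVP in the gas phase was 10.8 kcal/mol too low.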